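`[RhH:4]<-1(<-[P](C2CCCCC2)(C2CCCCC2)C2CCCCC2)(<-[C-]#[O+])(<-[CH2:5]=[CH:2]1COC[C@@H]1[C@H](CCN(C1)C)c1ccc(cc1)Cl)<-[C-:1]#[O+]`

On both sides of the step the piperidine ring stays untouched, with its methyl group on nitrogen, its chlorophenyl group and the ether chain that leads from it to C2. `[RhH:4]<-1(<-[P](C2CCCCC2)(C2CCCCC2)C2CCCCC2)(<-[C-]#[O+])(<-[CH2:5]=[CH:2]1COC[C@@H]1[C@H](CCN(C1)C)c1ccc(cc1)Cl)<-[C-:1]#[O+]>>[Rh:4](<-[C-]#[O+])(<-[P](C1CCCCC1)(C1CCCCC1)C1CCCCC1)(<-[C-:1]#[O+])[C@@H:2]([CH3:5])COC[C@H]1CN(CC[C@@H]1c1ccc(cc1)Cl)C` What happens here is an insertion of an alkene into a rhodium-hydrogen bond that gives the branched alkyl. The ligands on Rh4 at the start include tricyclohexylphosphine and two carbon monoxide ligands. H4 sits on Rh4 as a hydride, and the alkene carbons C2 and C5 hold to the metal side-on. In the drawing C5-H4 forms while Rh4-H4 and Rh4-C5 break. In the product, Rh4 holds C2 as a secondary alkyl carbon, and C5 has become a methyl group. At the start the alkene lies across the line from Rh4 to H4, so its turn is part of the climb. The structures and energies are those of the neural network potential OrbMol v2.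

The forecaster saw a note on the starting form, the drawing and the kind of step, and no number. It read the metal as crowded and electronically full, and it reasoned that the turning alkene would lose back-donation from rhodium, which would add to the cost. It judged the hydride fairly mobile under the pull of the carbonyl acceptors, with the electron-rich phosphine supporting the metal, and it therefore anticipated an easy insertion with a moderate barrier. Placing rhodium on the substituted carbon C2 seemed the less favourable orientation, as this pushed the ether branch towards the large phosphine and added a little to the barrier. It pictured the product as an unsaturated secondary alkyl, perhaps helped by the new methyl group at C5. The new carbon-hydrogen bond would not pay for the lost alkene hold and metal-hydrogen bond, and relief of crowding would offset much of the gap, leaving a mildly uphill step. It placed the saddle point early to middling for the hydrogen transfer, with H4 still near rhodium and the forming bond to C5 still long.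

The calculation gives its own picture of the transfer. At the saddle point C5-H4 is 1.59 Å, in the second minimum 1.09 Å, and for C5-H4 at the saddle the forecast came to 1.75 Å, 0.16 Å too long. Rh4-H4 runs from 1.56 Å in the first minimum to 1.62 Å at the saddle, and the guess of 1.64 Å for Rh4-H4 in the transition structure came out 0.02 Å too long. Rh4-C5 is 2.27 Å at the transition state, and at the saddle point Rh4-C2 is 2.15 Å. The angle Rh4-H4-C5 measures 90° in the transition structure, and the angle C2-Rh4-H4 measures 78° in the transition state. C2-C5 goes from 1.39 Å in the first minimum to 1.42 Å at the saddle and to 1.53 Å in the second minimum. OrbMol v2 aims to copy ωB97M-V/def2-TZVPD, and a small network trained at this level on similar steps corrected its electronic energies. In the first minimum Rh4-C1 is 1.92 Å, at the transition state 1.97 Å. Barriers start from the starting form, as gas-phase electronic energy. The path crosses a saddle point 14.5 kcal/mol above the start. The barrier is that of one initial conformer. The guess for the barrier, 13.5 kcal/mol, proved 1.0 kcal/mol too low. Counted from the start, the final form is 4.0 kcal/mol lower, and on end minus start the forecaster gave 4.0 kcal/mol, which is 8.0 kcal/mol too high. Zero-point energy is missing from the electronic energies, and a hydrogen moves in this step. Forms with the ligands rearranged were not computed. The remaining steps of the cycle were not calculated.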